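Shown only `C(C)[N:6](CC)CCN(c1oc2ccccc2n1)N.[CH3:4][Br:5]>>c1cc2oc(N(CC[N+:6]([CH3:4])(CC)CC)N)nc2cc1.[Br-:5]`, the forecaster reasoned that N6 would attack C4 from the back while bromide left. The drawing shows a displacement of halide from an alkyl halide by a tertiary amine. In the drawn structures, N6-C4 forms and C4-Br5 breaks. Two ethyl groups and a two-carbon chain sit on N6, and the chain ends at a nitrogen bearing an amino group and the fused ring.

The forecaster argued that two neutral molecules would turn into an ammonium cation and a bromide anion. It pictured a fairly late transition state with substantial charge transfer, close in character to an ion pair. The forecaster expected a strongly stretched C4-Br5 bond to reflect that character. It expected N6-C4 to remain longer than a finished ammonium bond.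

For the height of the barrier, the forecaster reasoned that three alkyl groups would make N6 a strong donor. It thought that bromide would be a good leaving group. The forecaster argued that the polarisable ring and the neighbouring amino group could fold toward the reaction centre. It reasoned that the terminal amino hydrogens could make a weak contact with the departing bromide. It assumed that close contact with the bromomethane would lower the energy further. The forecaster concluded that this flexible amine would have a barrier well below those of small amines.

Energies and structures stem from a neural network potential, OrbMol v2. Throughout, the scale is gas-phase electronic energy, from the separate molecules, if nothing else is said. For this step the calculation returns a barrier that comes to 22.0 kcal/mol. The blind guess of 13.0 kcal/mol for the barrier lies 9.0 kcal/mol under the calculated value. The path started from a single starting conformer.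

The geometry comes next, and with it the bonding at the transition state. GFN2-xTB provided charges and Wiberg bond orders. The bond to be made is N6-C4. The product structure has N6-C4 at 1.50 Å at the path's end. The optimised saddle point shows N6-C4 at 1.96 Å at the transition state. The guess of 2.05 Å for N6-C4 is 0.09 Å longer than the calculated value. In the same structure the calculation assigns an N6-C4 bond order of 0.38.

The bond to be broken is C4-Br5. On the reactant side the computed structure has C4-Br5 of length 1.94 Å at the reactant end of the path. The saddle point carries a C4-Br5 bond order of 0.56 in the transition structure. Its geometry shows C4-Br5 of length 2.46 Å in the transition state. The guess of 2.50 Å for C4-Br5 is 0.04 Å longer than the calculated value. The potential approximates ωB97M-V/def2-TZVPD.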